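Two bonds have to be made or broken outright in the rearrangement `CC(=O)N(C)[C:4]1=[CH:2][CH:9]=[CH:3][C@H:7]1[SiH:5](C)C>>CC(=O)N(C)[C@:4]1([SiH:5](C)C)[CH:2]=[CH:9][CH:3]=[CH:7]1`: Si5-C7 breaks and Si5-C4 forms as a new bond. Both belong to the same silicon, Si5, which carries one hydrogen and two methyl groups on each side of the arrow. The reactant is a cyclopentadiene: five carbons make up the ring, and the double bonds lie between C4 and C2 and between C9 and C3. C7 is the one saturated ring carbon and bears Si5 and one hydrogen. C4 is its direct neighbour in the ring and bears an amide nitrogen, which in turn carries a methyl group and an acetyl group. The ring runs C4, C2, C9, C3, C7 and back to C4, so silicon passes between two atoms joined directly to each other, and the ring keeps all five of its carbons. Counting bonds atom by atom gives the rest of the change. C4 already has four bonds, so the arrival of Si5 requires that C4-C2 drops to a single bond. C7 is left one bond short once Si5 is lost, and C7-C3 rises to a double bond. C3 now has one bond too many unless C9-C3 drops to a single bond. That leaves C2 and C9 each one bond short, and C2-C9 rises to a double bond. The double bonds thus change places around the ring, and their count stays at two. In the product `CC(=O)N(C)[C:4]1([SiH:5](C)C)[CH:2]=[CH:9][CH:3]=[CH:7]1`, C4 is the saturated ring carbon and bears both the amide nitrogen and Si5, while C7 keeps its hydrogen and is doubly bonded to C3. What remains to ask is how high the saddle point between these two structures stands.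

Energies are electronic, at B3LYP-D3(BJ)/def2-SVP; the barrier is counted from the minimum at the reactant end of the path; each number in a solvent rests on single points at the gas-phase geometries and is set against the gas phase; 0.5 kcal/mol or less counts as about the same. For this shift of Si5 the calculation finds a barrier of 17.0 kcal/mol in the gas phase. The conductor-like model raises the barrier by 0.4 kcal/mol in acetonitrile and raises it by 0.2 kcal/mol in toluene: both count as about the same as in the gas phase. SMD raises the barrier by 0.5 kcal/mol in acetonitrile and raises it by 0.4 kcal/mol in toluene: both count as about the same as in the gas phase. The conductor-like model and SMD lie within 0.5 kcal/mol of each other in the barrier, for each solvent. Charges are IAO charges. The labelled atoms are the silicon Si5 and the ring carbons C2, C3, C4, C7 and C9; at them Si5-C4 forms, Si5-C7 breaks, C7-C3 and C2-C9 each rise to a double bond, and C4-C2 and C9-C3 each drop to a single bond. Signs aside, the labelled atoms bear 0.17 e less charge at the transition state than at the reactant end of the path. In every 100 steps computed alike whose labelled atoms bear over 0.10 e less charge, signs aside, at the transition state, acetonitrile in the conductor-like model lowers the barrier in 31, raises it in 34 and leaves it about the same in 35: this step belongs to the 35 with about the same barrier; in SMD acetonitrile leaves this step's barrier about the same.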